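`O=[N+]([O-])[C@@H:9]1[CH:2]=[CH:3][CH2:8][S:1]1(=O)=O`

A nitro group sits on C9, two oxygens sit on S1, and C8 is a methylene carbon, in the reaction as drawn: `O=[N+]([O-])[C@@H:9]1[CH:2]=[CH:3][CH2:8][S:1]1(=O)=O>>O=[N+]([O-])/[CH:9]=[CH:2]/[CH:3]=[CH2:8].O=[S:1]=O`. The step drawn here, read from left to right, is a cheletropic loss of sulfur dioxide from a 3-sulfolene to a diene. The reactant is a five-membered ring of S1, C9, C2, C3 and C8, with a double bond between C2 and C3. S1 is bonded to both C9 and C8. Besides the nitro group, C9 bears one hydrogen, and it is the one stereocentre drawn in the ring. C2 and C3 each bear one hydrogen. Two molecules stand on the product side. One is an open chain of four carbons, C9, C2, C3 and C8: a diene with the nitro group at the C9 end and a methylene end at C8. The other is sulfur dioxide, S1 with its two oxygens and no carbon bonded to it. Two bonds break, C9-S1 and C8-S1, and no pair of atoms is bonded on the product side that was unbonded in the reactant. C9-C2 rises to a double bond, C3-C8 rises to a double bond, and C2-C3 drops to a single bond. The stereocentre at C9 is gone, and C9-C2 is drawn trans in the chain. A reaction energy is the difference between the separate, relaxed molecules of the two sides; all energies are electronic energies in the gas phase; the geometries come from B3LYP-D3(BJ)/def2-SVP and stay the same at both levels. At B3LYP-D3(BJ)/def2-SVP this step's reaction energy is -1.0 kcal/mol; at ωB97M-V/def2-TZVP it is 9.1 kcal/mol; that is a shift of +10.1 kcal/mol; the reaction energy's sign turns between the two levels. Over 493 counted steps of this class, the median shift is +8.8 kcal/mol, with eight of ten between +7.6 kcal/mol and +10.1 kcal/mol; among those counted, this step lies at the upper end of that span. Given a further step of the class, the reaction energy at ωB97M-V/def2-TZVP is estimated as the one at B3LYP-D3(BJ)/def2-SVP plus 8.8 kcal/mol, usually to within 1.3 kcal/mol, as far as that span reaches from the median; that margin is on the change of level alone. Worked on this step, -1.0 kcal/mol plus 8.8 kcal/mol makes 7.8 kcal/mol; the value computed at ωB97M-V/def2-TZVP is 9.1 kcal/mol, 1.3 kcal/mol away, inside the margin.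

How often such an estimate holds was counted on some computed cases of the class; for further cases it may hold less often.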